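Which bonds have to be made and broken to get from the left side to the right side of `C1CC([NH2+:4][BH3-:5])C1.C[C:3](C(F)(F)F)=[O:9]>>C1CC([NH:4][BH2:5])C1.C[C@H:3](C(F)(F)F)[OH:9]`?

The bonds to make are H4-O9 and H5-C3, and the bonds to break are H4-N4 and B5-H5. As drawn, from left to right, this step is a transfer of two hydrogens from an amine borane to a carbonyl group. On the left stands `[BH3-:5][NH2+:4]C1CCC1`, a cyclobutane ring of four carbon atoms with a nitrogen on one ring carbon. That nitrogen, N4, bears two hydrogens, H4 among them, and a formal positive charge. The boron on N4, B5, bears three hydrogens, H5 among them, and a formal negative charge. The partner `C[C:3](=[O:9])C(F)(F)F` is a ketone, with a methyl group and a trifluoromethyl group on the carbonyl carbon C3 and with O9 as the carbonyl oxygen. On the right stands `[BH2:5][NH:4]C1CCC1`, in which N4 has one hydrogen, B5 has two, and neither atom has a formal charge. Beside it stands `C[C@@H:3]([OH:9])C(F)(F)F`, an alcohol, with the former H4 on O9 as the hydroxyl hydrogen. C3-O9 drops to a single bond. C3 now carries the former H5 as its fourth substituent, and it is a stereocentre, drawn in one configuration.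

The class is one in which two molecules become two others; a reaction energy here is the product side's energy less the reactant side's, taken between the separate, relaxed molecules of the two sides; everything here is at B3LYP-D3(BJ)/def2-SVP in the gas phase, the geometries and harmonic frequencies too. A correction of +1.7 kcal/mol leads from this step's reaction energy of -26.4 kcal/mol in electronic energy to -24.7 kcal/mol with zero-point energy. The correction is a change in zero-point energy, the energy that every vibration keeps even at absolute zero: the product side's less the reactant side's. Over all 2,071 computed steps in which two molecules become two others, whatever their class, none larger than 23 non-hydrogen atoms, the median of the corrections is +1.2 kcal/mol and four in five fall between -0.2 kcal/mol and +1.8 kcal/mol; for a similar step of a class not counted here: add 1.2 kcal/mol to its electronic reaction energy; margin 1.4 kcal/mol. A step run backwards has the opposite correction, though, so that estimate holds only for steps like those counted. Set apart as this class, 296 counted steps show a median correction of +1.7 kcal/mol, with +1.1 kcal/mol to +2.2 kcal/mol for four in five; this step lies inside that range. With the class known, add 1.7 kcal/mol to a further step's electronic reaction energy to get the one with zero-point energy, with a margin of 0.6 kcal/mol (how far that range reaches from its median); a margin here is on the correction alone, not on the reaction energy's own accuracy. Here the rule by the count of molecules yields -25.2 kcal/mol and the calculation -24.7 kcal/mol: a gap of 0.5 kcal/mol, inside that rule's margin of 1.4 kcal/mol. The class's rule on this step: -26.4 kcal/mol plus 1.7 kcal/mol gives -24.7 kcal/mol, which is the computed value to the tenth; of the two the class's rule lands nearer.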